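The question is which bonds change in the step `[H]/[N:8]=[C:5](\N)C[CH:4]([NH2:7])[CH3:3]>>[H]/[N:7]=[CH:4]/C[C:5](N)([NH2:8])[CH3:3]` and what barrier it carries. The reactant `[H]/[N:8]=[C:5](\N)C[CH:4]([CH3:3])[NH2:7]` is an open-chain amidine: C5 carries the doubly bonded imine nitrogen N8, which bears one hydrogen, and a singly bonded amino group, and a methylene group joins C5 to C4. C4 carries one hydrogen, the methyl carbon C3 and the amino nitrogen N7, and H7 is one of the two hydrogens on N7. N7 and N8 are thus bonded to the two carbons on either side of the methylene group, and C3 is bonded to the same carbon as N7. C5 bears no hydrogen, the chain holds no ring, and no atom carries a formal charge. What is called its class here: steps of two public data sets, computed anew, whose bonds form, break and change in order between the same elements and in the same pattern as this one's.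

The methyl group leaves C4 for C5, and H7 leaves N7 for N8. On the carbon side, C3-C4 breaks and C5-C3 forms. On the nitrogen side, N7-H7 breaks and N8-H7 forms. C4-N7 rises to a double bond, and C5-N8 drops to a single bond. The methylene group takes part in none of these changes, and neither does the amino group on C5 or the hydrogen on C4. At the saddle point the reacting atoms H7, N7, C4, C3, C5 and N8 form a ring of six atoms. In the product `[H]/[N:7]=[CH:4]/C[C:5]([CH3:3])(N)[NH2:8]`, C4 is an imine carbon at the end of the chain, bearing one hydrogen and the doubly bonded N7, which has one hydrogen left. C5 is now a saturated carbon bearing the methyl group, the amino group and N8, which has two hydrogens.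

The geometries come from B3LYP-D3(BJ)/def2-SVP; the barriers, electronic energies in the gas phase, count from the minimum at the reactant end of the path. This step's barrier reads 76.2 kcal/mol at M06-2X/def2-TZVP and 75.6 kcal/mol at ωB97M-V/def2-TZVP, a move by -0.6 kcal/mol. For that change the class's median is +0.7 kcal/mol over 42 steps computed alike; eight of ten lie between -0.6 kcal/mol and +1.6 kcal/mol; this step lies at the lower edge of that span. The barrier at M06-2X/def2-TZVP with the class's median added came within 1.3 kcal/mol of the barrier at ωB97M-V/def2-TZVP in eight of ten or more of these steps: allow for as much on a next step of the class. This step's own sum, 76.9 kcal/mol, misses its barrier at ωB97M-V/def2-TZVP by 1.3 kcal/mol: within the allowance; without the median added the miss is 0.6 kcal/mol; this step is one of the 42 steps counted.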